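The forecaster could see the drawn molecules, the bonds that change, the level and the medium; it could see no computed number. Partner A is `C[NH:9][NH:8][NH2:6]`, which bears H6, N6, N8 and N9, and partner B is `N[N:2]=[O:7]`, which bears N2 and O7. In the drawing, N9 carries the methyl group and stands at one end of a chain of three nitrogens, with N8 in the middle and N6 at the other end bearing H6. N2 carries an amino group and a double bond to O7. N9-N2 and H6-O7 form, while N8-N9 and N6-H6 break. N8-N6 rises to a double bond, and N2-O7 drops to a single bond. The reacting atoms form a ring of six atoms at the transition state.

The forecaster pictured one motion in which N9 would push its lone pair onto N2 and H6 would cross from N6 to O7. It reasoned that swapping a weak nitrogen-nitrogen single bond for a nitrogen-nitrogen double bond would help the step, and that N9 would be a good nucleophile toward N2. It argued that reorganising all these bonds in one motion would cost energy, and that the amino group on N2 would dull the attack. It expected the weak breaking bond to ease the barrier. The barrier it expected came from weighing these points. For the breaking N8-N9 the forecaster expected a stretch clearly beyond a single bond and still short of separation. For the forming N9-N2 it expected a long contact, since N9 would approach from a distance. The forecaster concluded that the ring would be roughly synchronous, and that the transition state would lie central between reactant and product.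

Now the climb. Unless something else is named, an energy here is an electronic energy at ωB97M-V/def2-TZVP on geometries from B3LYP-D3(BJ)/def2-SVP in the gas phase, and a barrier is counted from the separated molecules. A first figure is a barrier of 51.5 kcal/mol in electronic energy above the separated molecules at B3LYP-D3(BJ)/def2-SVP in the gas phase. The second figure is a barrier of 64.5 kcal/mol in electronic energy above the separated molecules at ωB97M-V/def2-TZVP//B3LYP-D3(BJ)/def2-SVP in the gas phase. The blind forecast of 28.0 kcal/mol for the barrier in electronic energy above the separated molecules at ωB97M-V/def2-TZVP//B3LYP-D3(BJ)/def2-SVP in the gas phase was 36.5 kcal/mol too low. From one side of the equation to the other, the calculation has a reaction energy of 20.1 kcal/mol in electronic energy between the separate, relaxed molecules of the two sides at ωB97M-V/def2-TZVP//B3LYP-D3(BJ)/def2-SVP in the gas phase.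

How is the cost shared out between the two molecules? The electronic distortion energy of partner A at B3LYP-D3(BJ)/def2-SVP in the gas phase, 65.7 kcal/mol, is larger than that of partner B, 15.3 kcal/mol. Set against that distortion is an electronic interaction energy of -29.4 kcal/mol between the two distorted partners at the transition state at B3LYP-D3(BJ)/def2-SVP in the gas phase. On the orbital side, the gap from the HOMO of partner A to the LUMO of partner B at B3LYP-D3(BJ)/def2-SVP, 5.3 eV, is smaller than the gap from the HOMO of partner B to the LUMO of partner A at B3LYP-D3(BJ)/def2-SVP, 7.7 eV.

A synthetic chemist looks next at the ring itself, one bond at a time. Take the new bond from N9 to N2. The finished molecule has an N9-N2 distance of 1.48 Å at the product end of the path, and the saddle point has an N9-N2 distance of 1.90 Å at the transition state. The forecast of 2.05 Å for N9-N2 was 0.15 Å too long, which counts as a hit. The bond that breaks in the chain is next: the calculation starts it with an N8-N9 distance of 1.42 Å at the reactant end of the path and arrives at an N8-N9 distance of 1.92 Å at the transition state. The forecast of 1.80 Å for N8-N9 was 0.12 Å too short, which counts as a hit. The hydrogen between N6 and O7 stands with an N6-H6 distance of 1.31 Å and an H6-O7 distance of 1.19 Å.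

How far have the bonds come? For that question, the bond orders are of Wiberg's kind, in the IAO basis and the charges are IAO charges, at B3LYP-D3(BJ)/def2-SVP. Between the two molecules, partner A has given up 0.19 e of charge at the transition state, and partner B has taken up 0.19 e of charge at the transition state. In the ring, the saddle point shows N9-N2 with a bond order of 0.54 at the transition state and N8-N9 with a bond order of 0.50. The two bonds to H6 show H6-O7 with a bond order of 0.45 and N6-H6 with a bond order of 0.44. The two bonds that keep their atoms show N8-N6 with a bond order of 1.50 and N2-O7 with a bond order of 1.22. Along the path the bonds change in one stage. The four forming and breaking bonds have made 53% of their change in bond order on average at the transition state. The blind forecast that the transition state would be central holds: the transition state is central.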